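`C=C/[CH:8]=[N+:4](/C)[CH2-:7].c1cc(C[C:2]#[CH:9])co1`

Let us begin with the bonds that have to be made: C8-C2 and C7-C9, in the step we write on the board as `C=C/[CH:8]=[N+:4](/C)[CH2-:7].c1cc(C[C:2]#[CH:9])co1>>C=C[C@H:8]1[N:4](C)[CH2:7][CH:9]=[C:2]1Cc1ccoc1`. No bond on the board breaks altogether. C8-N4 drops to a single bond, and C2-C9 drops to a double bond.

We read the partners one at a time. In the first partner, N4 carries a formal positive charge and a methyl group, and it is joined to C8 by a double bond and to C7 by a single bond. C7 is a methylene end with a formal negative charge. C8 bears one hydrogen and a vinyl group. In the second partner, C2 and C9 are the two carbons of the triple bond. C9 is the terminal carbon with its hydrogen, and C2 carries a methylene link to a furan ring. The furan ring and the vinyl group stand unchanged on both sides of the arrow.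

Reading across to the right-hand side, C8 is now bonded to C2 and C7 to C9, so a ring closes through N4. The ring in the product has five members: one nitrogen and four carbons. C2 and C9 are joined inside it by a double bond, with the furan-bearing methylene group on C2 and the vinyl group on C8.

The step drawn here, read from left to right, is a 1,3-dipolar cycloaddition of an azomethine ylide to an alkyne.

Now for the conventions of our numbers: the level is B3LYP-D3(BJ)/def2-SVP in the gas phase, the energies are given in electronic energy and a barrier is counted from the complex of the two partners, unless something else is named. For the bonds, the bond orders are of Wiberg's kind, in the IAO basis.

How high is the climb to the transition state? The calculation gives a 5.5 kcal/mol barrier at B3LYP-D3(BJ)/def2-SVP in the gas phase, in electronic energy, above the complex of the two partners. Right beside it stands a 6.8 kcal/mol barrier at ωB97M-V/def2-TZVP//B3LYP-D3(BJ)/def2-SVP in the gas phase, in electronic energy, above the complex of the two partners.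

Where does the transition state lie? The transition state is reached at 25% of the stretch of the path in which the bonds change.

And how far have the bond changes come there? Judged by how far the bond changes have come at the transition state, 21% on average (under 40% early, over 60% late), the transition state is early; the per cent of the stretch says where it lies on the way, which is another measure.

Along the path the bonds change in one stage.

Let us keep our eyes on C8 and C2, the pair at the vinyl-bearing end, and on C7 and C9, the pair at the methylene end. How far apart do these pairs stand at the next point we stop at, and what energy goes with it? The point at 51% of the stretch of the path in which the bonds change has an electronic energy at B3LYP-D3(BJ)/def2-SVP in the gas phase of 4.5 kcal/mol below the complex of the two partners, with 2.35 Å for C8-C2 (bond order 0.42), 1.92 Å for C7-C9 (0.69).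

What do C8-C2 and C7-C9 show at a point towards the close of the stretch? The point at 98% of that stretch has an energy of -57.4 kcal/mol, with 1.65 Å for C8-C2 (bond order 0.90), 1.54 Å for C7-C9 (0.99).

From the point at 98% of that stretch the energy has 12.9 kcal/mol yet to fall to the minimum at the product end of the path. For the step as a whole we have a reaction energy of -70.3 kcal/mol at B3LYP-D3(BJ)/def2-SVP in the gas phase, in electronic energy, between the minima at the two ends of the path.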